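`CCC(=O)[C:2]1=[CH:4][CH:7]=[CH:6][C:3](C)(C)[S:1]1`

In the reactant, S1 sits in a six-membered ring between two carbons, C2 and C3. C3 is the saturated ring carbon and carries two methyl groups. C2 carries an acyl group, a ketone carbonyl with an ethyl end, and C2 is doubly bonded to C4. The ring goes on from C4 through C7 and C6 back to C3, with another double bond between C7 and C6. The step as drawn is `CCC(=O)[C:2]1=[CH:4][CH:7]=[CH:6][C:3](C)(C)[S:1]1>>CCC(=O)[C:2](/[CH:4]=[CH:7]\[CH:6]=[C:3](C)C)=[S:1]`.

As drawn, from left to right, this step is a six-electron ring opening of a 2H-thiopyran, in which the bond from sulfur to the saturated ring carbon breaks, to an open-chain thiocarbonyl compound with a cis middle double bond. S1-C3 breaks, and S1-C2 rises to a double bond. C3-C6 rises to a double bond and C7-C4 rises to a double bond, while C6-C7 drops to a single bond and C4-C2 drops to a single bond.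

From the structures one would expect one concerted motion through a single transition state, with no intermediate and no hidden second phase on the way. The forecaster reasoned that the ring would give up a strong sigma bond from sulfur to a saturated carbon. It reasoned that the open form would gain only a weak carbon-sulfur double bond in exchange. The forecaster concluded that the opening would be uphill, and it expected a late transition state with S1-C3 already long. The forecaster judged the barrier from that same weak double bond, and it expected the sulfur ring to demand activation beyond that of its oxygen analogue.

The path comes next. For the path, unless something else is named, barriers are counted from the minimum at the reactant end of the path and given in electronic energy, in the gas phase, at B3LYP-D3(BJ)/def2-SVP. Charges are IAO charges and bond orders are Wiberg bond orders in the IAO basis.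

Where does the breaking bond S1-C3 stand on the way up? 27% into the stretch of the path in which the bonds change, the electronic energy at B3LYP-D3(BJ)/def2-SVP in the gas phase stands at 15.4 kcal/mol above the minimum at the reactant end of the path; S1-C3 is 2.20 Å long (bond order 0.76). And further along, with the eye still on S1-C3? 71% into that stretch the energy stands at 23.8 kcal/mol; S1-C3 is 2.65 Å long (bond order 0.27).

Where does the transition state lie? 71% of the stretch of the path in which the bonds change lies before the transition state. The blind forecast that the transition state would be late holds: at the transition state the breaking bond stands at 76% of its change in bond order; under 40% counts as early and over 60% as late, so it is late; the per cent of the stretch measures something else, the place on the way.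

How high is the barrier? The calculation finds a 31.5 kcal/mol barrier above the minimum at the reactant end of the path, in electronic energy at ωB97M-V/def2-TZVP//B3LYP-D3(BJ)/def2-SVP in the gas phase. The path itself carries a 23.8 kcal/mol barrier above the minimum at the reactant end of the path, in electronic energy at B3LYP-D3(BJ)/def2-SVP in the gas phase. The blind forecast of 32.0 kcal/mol for the barrier in electronic energy above the minimum at the reactant end of the path at B3LYP-D3(BJ)/def2-SVP in the gas phase proved 8.2 kcal/mol too high.

What of the shape of the path? The blind forecast that the path would run in one stage holds: along the path the bonds change in one stage.

The path goes on beyond the point at 71% of the stretch of the path in which the bonds change: the energy there is still 4.7 kcal/mol above the minimum at the product end of the path. The step carries a 19.1 kcal/mol reaction energy between the minima at the two ends of the path, in electronic energy at B3LYP-D3(BJ)/def2-SVP in the gas phase.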